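Notes to self on the amine shift that closes a three-membered ring. Start with what the drawing shows. The reactant is `C[N:2](C)[CH:8](N)/[CH:5]=[N:1]\O`. C8 carries two nitrogens: the dimethylamino nitrogen N2 and a primary amino group. Next to C8 sits C5, which is doubly bonded to N1, and N1 bears a hydroxyl group. The product is `C[N:2](C)[CH:5]1[N:1](O)[CH:8]1N`. There the dimethylamino group sits on C5, and N1, C5 and C8 make up a ring of three atoms, with the hydroxyl group still on N1 and the primary amino group still on C8.

Bookkeeping of the bonds. N2-C5 forms. C8-N1 forms. C8-N2 breaks. C5-N1 drops to a single bond. The four reacting atoms N2, C8, C5 and N1 form a ring of four atoms at the transition state.

What would one expect from the structures alone? The forecaster pictured the lone pair of N1 attacking C8 and pushing the dimethylamino group out. It reasoned that the primary amino group on C8 would make this departure easy. The forecaster thought that only afterwards would the displaced amine swing onto C5. C8-N1 was therefore expected to change before N2-C5, and the path was expected to run in two stages through one saddle point. The forecaster argued that charge separation would be poorly stabilised in this medium, that the small ring would cost energy, and that the carbon-nitrogen double bond would be given up. On those arguments the forecaster expected a product well above the reactant, a late transition state, and a high barrier.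

Now along the path itself. Conventions before anything else: the level is B3LYP-D3(BJ)/def2-SVP in the gas phase and the energies are given in electronic energy, unless something else is named; a barrier is counted from the minimum at the reactant end of the path. Also, by bond order is meant the Wiberg bond order in the IAO basis, by charge the IAO charge.

The thing to check near the start of the stretch is where N2 stands between its old carbon and its new one, and whether N1 has any contact with C8. In the calculation, 25% into the stretch of the path in which the bonds change, the electronic energy at B3LYP-D3(BJ)/def2-SVP in the gas phase stands at 49.6 kcal/mol above the minimum at the reactant end of the path; N2-C5 is 1.80 Å long (bond order 0.43), C8-N1 is 2.53 Å long (0.05), C8-N2 is 1.91 Å long (0.49).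

Next question: where does the top of the profile lie? According to the optimised path, the transition state comes at 44% of the stretch of the path in which the bonds change. For the height, the path shows a barrier of 55.6 kcal/mol in electronic energy above the minimum at the reactant end of the path at B3LYP-D3(BJ)/def2-SVP in the gas phase. A single-point check on the same geometries returns a barrier of 58.0 kcal/mol in electronic energy above the minimum at the reactant end of the path at ωB97M-V/def2-TZVP//B3LYP-D3(BJ)/def2-SVP in the gas phase. On the height: the blind forecast of 48.0 kcal/mol for the barrier in electronic energy above the minimum at the reactant end of the path at B3LYP-D3(BJ)/def2-SVP in the gas phase lies 7.6 kcal/mol under the calculated value. As for the position of the saddle point, the blind forecast that the transition state would be late does not hold: judged by how far the bond changes have come, the transition state is central.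

Do the two new bonds come in turn? The markers to compare are these: N2-C5 is half changed at 31% of the stretch of the path in which the bonds change, and C8-N1 is half changed at 72% of that stretch. The blind forecast that C8-N1 would change before N2-C5 along the path does not hold: along the path N2-C5 changes before C8-N1. For the breaking bond against the ring-closing one, along the path C8-N2 changes before C8-N1. Regarding the shape of the path, the blind forecast that the path would run in two stages does not hold: along the path the bonds change in one stage.

What remains is the product end, where the thing to look at is the closing of the ring between C8 and N1 and what is left of the old link to N2. Computed there, 99% into the stretch of the path in which the bonds change, the electronic energy at B3LYP-D3(BJ)/def2-SVP in the gas phase stands at 32.9 kcal/mol above the minimum at the reactant end of the path; N2-C5 is 1.42 Å long (bond order 1.05), C8-N1 is 1.64 Å long (0.81), C8-N2 is 2.61 Å long (0.03).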